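Start with the drawing of `O=C1CC[N+:4](=[CH2:5])[N-:8]1` and ask what sits on each reacting atom. C5 is a methylene end with two hydrogens, and it is doubly bonded to N4, which bears the formal positive charge. N4 is bonded to N8, which bears the formal negative charge, and N8 has the carbonyl group as its neighbour. The ring of this molecule has five atoms. Now the other molecule, `C/[CH:9]=[CH:6]/C`. Its two alkene carbons, C9 and C6, each carry one methyl group and one hydrogen, and you can see that the two methyl groups stand trans across the double bond.

Which bonds must change? Put the two molecules side by side in `O=C1CC[N+:4](=[CH2:5])[N-:8]1.C/[CH:9]=[CH:6]/C>>C[C@H:9]1[CH2:5][N:4]2CCC(=O)[N:8]2[C@@H:6]1C`, which is path 2. On this path C5-C9 forms and N8-C6 forms. C5-N4 drops to a single bond, and C9-C6 drops to a single bond. The product, `C[C@@H]1[C@@H](C)CN2CCC(=O)N12`, has two five-membered rings that share the nitrogen-nitrogen bond. Now look at path 1, drawn as `O=C1CC[N+:4](=[CH2:5])[N-:8]1.C/[CH:9]=[CH:6]/C>>C[C@@H:9]1[CH2:5][N:4]2CCC(=O)[N:8]2[C@H:6]1C`. Its new bonds carry the labels C5-C9 and N8-C6 as well, and its product is `C[C@@H:9]1[CH2:5][N:4]2CCC(=O)[N:8]2[C@H:6]1C`. Is there, then, a fork? Compare the two product drawings and you find only mirror images: the atoms joined identically, with the stereo descriptors at C9 and at C6 both inverted from one drawing to the other. The two paths are one and the same reaction, which gives both enantiomers, and any gap between their numbers comes only from the shapes of the structures computed, not from the hand drawn.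

What should that do to the barriers? The forecaster reasoned that the trans alkene would leave its two methyl groups trans on the new ring in either case. It reasoned that inverting both centres would give the mirror image of the product and no diastereomer. The forecaster thought that the two faces of each reactant would be equivalent by reflection. It concluded that the two transition states would be enantiomers with identical electronic energies. The forecaster expected that the two barriers would come out the same.

The level is ωB97M-V/def2-TZVP//B3LYP-D3(BJ)/def2-SVP in the gas phase, the energies are given in electronic energy and a barrier is counted from the separated molecules, unless something else is named. Concerning the heights of the two barriers, the blind forecast that the two barriers would come out about the same holds: the barrier in electronic energy above the separated molecules at ωB97M-V/def2-TZVP//B3LYP-D3(BJ)/def2-SVP in the gas phase on path 1, 11.1 kcal/mol, and that on path 2, 12.1 kcal/mol, are about the same. Expressed as a gap, the barrier in electronic energy above the separated molecules at ωB97M-V/def2-TZVP//B3LYP-D3(BJ)/def2-SVP in the gas phase of path 2 and that of path 1 lie 1.0 kcal/mol apart, which counts as about the same. Path 1 and path 2 are the same reaction, so there is no winner to name.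

Now walk up to the saddle point on each path. How far have the bonds come there? For that question you need one convention: by bond order is meant the Wiberg bond order in the IAO basis, by charge the IAO charge, at B3LYP-D3(BJ)/def2-SVP. The transition state is early in both paths. And what do you find when you set the two saddle points side by side, atom by atom and bond by bond? The two paths are about the same in the mean share of their change in bond order that the two forming bonds have made, the charge on C5, the charge on N8, the charge on C9, the charge on C6 and the synchronicity, all at the transition state.

Where do the two paths end? Both close on the same product, drawn above in its two mirror-image forms. The reaction energy in electronic energy between the separate, relaxed molecules of the two sides at ωB97M-V/def2-TZVP//B3LYP-D3(BJ)/def2-SVP in the gas phase on path 1, -46.3 kcal/mol, and that on path 2, -46.3 kcal/mol, are about the same. One last question: what do the two barriers look like at the level that gave the geometries? The barrier in electronic energy above the separated molecules at B3LYP-D3(BJ)/def2-SVP in the gas phase on path 1, 6.0 kcal/mol, and that on path 2, 6.9 kcal/mol, are about the same.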